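`C/[CH:1]=[CH:6]/[CH:2]=[CH2:3].C1CC1[CH:8]=[O:4]`

Two new bonds have to be made: C1-C8 forms between a terminal carbon of the diene and the carbonyl carbon of the aldehyde, and C3-O4 forms between the other terminal carbon of the diene and the carbonyl oxygen. No bond breaks outright in the drawn change; three double bonds give way instead: C1-C6 drops to a single bond, C2-C3 drops to a single bond, and C8-O4 drops to a single bond. C6-C2, the single bond between the two alkene units of the diene, rises to a double bond. The whole change, with the reacting atoms labelled, is written `C/[CH:1]=[CH:6]/[CH:2]=[CH2:3].C1CC1[CH:8]=[O:4]>>C[C@@H:1]1[CH:6]=[CH:2][CH2:3][O:4][C@@H:8]1C1CC1`. The diene is `C/[CH:1]=[CH:6]/[CH:2]=[CH2:3]`, an open-chain molecule with five carbons. Its four-carbon unit runs C1, C6, C2, C3. C1 carries a methyl group and one hydrogen, C6 and C2 each carry one hydrogen, and C3 is an unsubstituted methylene end. The double bond that bears the methyl group is drawn trans. The aldehyde is `C1CC1[CH:8]=[O:4]`. Its carbonyl carbon C8 carries one hydrogen and a cyclopropyl group, and O4 carries no substituent. The two substituted reacting ends, C1 and C8, become bonded to each other, and the methylene end meets the bare oxygen. The reacting atoms form a ring of six atoms at the transition state, and the approach is endo. The product is `C[C@@H:1]1[CH:6]=[CH:2][CH2:3][O:4][C@@H:8]1C1CC1`, a dihydropyran. Its ring holds six atoms, five carbons and one oxygen. Going round, the ring runs C1, C6, C2, C3, O4, C8. The methyl group ends up on C1 and the cyclopropyl group on C8, so the two stand on neighbouring ring carbons, both of them stereocentres as drawn. C3 is now a ring methylene on the other side of O4, and the three-membered ring of the cyclopropyl group stands unchanged, outside the new ring. This reaction's class has a card, which rests on 33 reactions of our own computing; each is, as drawn, a hetero-Diels-Alder reaction of a diene with a heterodienophile, and has a path that joins its two ends; all of them are computed here along the path that takes the endo approach, and pair butadiene or a 1-substituted open-chain diene with an aliphatic aldehyde. At ωB97M-V/def2-TZVP//B3LYP-D3(BJ)/def2-SVP in the gas phase, all energies are electronic; a barrier counts from the separated molecules. The card's median barrier is 26.2 kcal/mol, and eight of ten of its barriers lie between 22.6 kcal/mol and 29.4 kcal/mol. How far such an estimate carries, the members show: left out in turn and given the median of the others, they are missed by 2.4 kcal/mol on the mean; for 55% of them the estimate lies within two kcal/mol. The card's estimate for this reaction, made without it, comes to 26.1 kcal/mol. Its calculated barrier is 28.3 kcal/mol. That lies inside the span of the card's middle eight tenths. The estimate came out 2.2 kcal/mol too low, a miss about as large as the card's mean error of 2.4 kcal/mol. At the saddle point, for C1-C8 the card's middle eight tenths run from 1.99 Å to 2.15 Å, the card's estimate is 2.06 Å, the calculated length 2.07 Å; for C3-O4 the card's middle eight tenths run from 1.87 Å to 2.05 Å, the card's estimate is 1.98 Å, the calculated length 1.97 Å. Judged by how far the bond changes have come, the transition state is central.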